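`CC(C)[N:9]=[N+:6]=[N-:7].C[C:8]1=[CH:4]C1`

Let us start with the ring of five atoms in which everything happens: N9, N6 and N7 of the azide `CC(C)N=[N+]=[N-]`, and C8 and C4 of the cyclopropene `CC1=CC1`. With labels on the board the step is `CC(C)[N:9]=[N+:6]=[N-:7].C[C:8]1=[CH:4]C1>>CC(C)[N:9]1[N:6]=[N:7][C@@H:4]2C[C@:8]12C`. N9 carries the isopropyl group and C8 carries the methyl group. N9-C8 forms and N7-C4 forms, and what comes out is `CC(C)[N:9]1[N:6]=[N:7][C@@H:4]2C[C@@:8]21C`, in which the new ring shares the C8-C4 edge with the three-membered ring. C8-C4 and N9-N6 each drop to a single bond on the way.

Now, one saddle point, but how many numbers can we honestly call its barrier? How high is it in each kind of energy, and what does each level make of the same geometries?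

We fix a convention before we write any number: the level is ωB97M-V/def2-TZVP//B3LYP-D3(BJ)/def2-SVP in the gas phase and the energies are given in electronic energy, unless something else is named; a barrier is counted from the separated molecules. In that convention we write down a barrier of 15.2 kcal/mol in electronic energy above the separated molecules at ωB97M-V/def2-TZVP//B3LYP-D3(BJ)/def2-SVP in the gas phase.

Next we walk through the kinds of energy. Zero-point energy is the vibrational energy that a molecule keeps even in its lowest vibrational state. Including it, we get a barrier of 16.2 kcal/mol in electronic energy with zero-point energy above the separated molecules at ωB97M-V/def2-TZVP//B3LYP-D3(BJ)/def2-SVP in the gas phase. One line further down the board stands a barrier of 15.6 kcal/mol in enthalpy above the separated molecules at ωB97M-V/def2-TZVP//B3LYP-D3(BJ)/def2-SVP in the gas phase. Then comes the free energy, and the calculation gives a barrier of 28.8 kcal/mol in free energy (harmonic, 1 atm) above the separated molecules at ωB97M-V/def2-TZVP//B3LYP-D3(BJ)/def2-SVP in the gas phase. As for the size of that move, going from electronic energy to free energy (harmonic, 1 atm) at B3LYP-D3(BJ)/def2-SVP in the gas phase raises the barrier, counted from the separated molecules, by 13.5 kcal/mol. Treating the low modes differently, we have a barrier of 29.2 kcal/mol in free energy (low modes after Grimme, 1 atm) above the separated molecules at ωB97M-V/def2-TZVP//B3LYP-D3(BJ)/def2-SVP in the gas phase.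

We turn to the level of theory: with the saddle point and the minima on both sides kept as optimised at B3LYP-D3(BJ)/def2-SVP, the barrier in electronic energy above the separated molecules in the gas phase comes to 9.5 kcal/mol at B3LYP-D3(BJ)/def2-SVP, 8.9 kcal/mol at B3LYP-D3(BJ)/6-31G(d), 14.9 kcal/mol at M06-2X/6-311+G(d,p), 13.1 kcal/mol at ωB97X-D/def2-SVP and 15.2 kcal/mol at ωB97M-V/def2-TZVP. Measured against the geometry's own level, going from B3LYP-D3(BJ)/def2-SVP to B3LYP-D3(BJ)/6-31G(d)//B3LYP-D3(BJ)/def2-SVP, in electronic energy in the gas phase, moves the barrier, counted from the separated molecules, by 0.6 kcal/mol, which counts as about the same. For the next functional, going from B3LYP-D3(BJ)/def2-SVP to M06-2X/6-311+G(d,p)//B3LYP-D3(BJ)/def2-SVP, in electronic energy in the gas phase, raises the barrier, counted from the separated molecules, by 5.4 kcal/mol. Likewise, going from B3LYP-D3(BJ)/def2-SVP to ωB97X-D/def2-SVP//B3LYP-D3(BJ)/def2-SVP, in electronic energy in the gas phase, raises the barrier, counted from the separated molecules, by 3.6 kcal/mol.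

We still owe the board the other standard state, and for it the computed value is a barrier of 26.9 kcal/mol in free energy (harmonic, 1 M) above the separated molecules at ωB97M-V/def2-TZVP//B3LYP-D3(BJ)/def2-SVP in the gas phase.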